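The groups at the reacting atoms can be read directly from the structures in `c1ccc(O[C:5]([CH:8]=[C:3]=[O:7])=[O:10])cc1.CO[C:6]#[CH:1]>>CO[c:6]1[o:10][c:5](Oc2ccccc2)[cH:8][c:3](=[O:7])[cH:1]1`. As drawn, from left to right, this step is a [4+2] cycloaddition of an alpha-oxoketene with an alkyne to a 4H-pyran-4-one.

The ketene partner, `[O:7]=[C:3]=[CH:8][C:5](=[O:10])Oc1ccccc1`, is a phenyl ester. Its carbon C5 carries the phenoxy group through that group's oxygen, is doubly bonded to O10, and is singly bonded to C8. C8 bears one hydrogen and is doubly bonded to C3, and C3 is in turn doubly bonded to O7. C3 carries no hydrogen and no substituent. Read along the chain, O10, C5, C8 and C3 are four atoms in a row, with the phenoxy group on the second of them and the ketene oxygen on the last. The alkyne, `[CH:1]#[C:6]OC`, has two different ends. C6 carries the methoxy group through its oxygen, and C1 carries one hydrogen.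

The product, `CO[c:6]1[cH:1][c:3](=[O:7])[cH:8][c:5](Oc2ccccc2)[o:10]1`, shows how the two ends of the chain pair with the two alkyne carbons. Two bonds form, O10-C6 and C3-C1, and no bond breaks as drawn. The methoxy-bearing carbon C6 is thus joined to the oxygen O10, and the hydrogen-bearing carbon C1 is joined to the ketene carbon C3. Within the chain, O10-C5 drops to a single bond, C5-C8 rises to a double bond, and C8-C3 drops to a single bond. C6-C1, a triple bond in the alkyne, is drawn as a double bond in the product.

These drawings give the two ends of the step and the bonds that differ between them. How the two new bonds stand relative to each other on the path between those ends cannot be read from them.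

The product ring has six members: O10, C5, C8, C3, C1 and C6. O10 is the ring oxygen, and its two ring neighbours each bear an oxygen substituent, the phenoxy group on C5 and the methoxy group on C6. C3, across the ring from O10, is drawn as a carbonyl carbon bonded to O7, and its two ring neighbours, C8 and C1, each carry one hydrogen.

Counted from the complex of the two partners, the energies are electronic, at B3LYP-D3(BJ)/def2-SVP in the gas phase; how far a bond has come is measured by the share made of its change in Wiberg bond order from end to end of the path. The step has a barrier of 10.8 kcal/mol and a reaction energy of -52.7 kcal/mol. The saddle point in numbers: O10-C6 2.71 Å (bond order 0.02) and C3-C1 2.07 Å (bond order 0.33). The 102 steps of its class, computed alike, have a median of 24% for how far the two forming bonds have come at the saddle point, and eight of ten lie between 15% and 27%; here it is 16% on the mean: this step lies at the lower edge of that span, within a point of its end. These steps split at their median reaction energy, -58.8 kcal/mol: the more downhill half has its saddle points at a median of 21%, the other half at 26%: in this class the bonds have come less far at the saddle points of the more downhill steps; this step is of the less downhill half. Beside two other classes computed alike, from the most downhill on, each with its median reaction energy and the median of how far the bonds have come at its saddle points: this step's own class, 102 steps: -58.8 kcal/mol, 24%; 53 steps of the kind a [2+2] cycloaddition of a ketene with an alkene to a cyclobutanone: -28.4 kcal/mol, 41%; 215 steps of the kind a loss of dinitrogen from a 2,5-disubstituted tetrazole to a nitrile imine: +18.9 kcal/mol, 68%. Of every 100 steps of this step's class 0 have the bond in O10-C6's place further along at the saddle point, 81 the one in C3-C1's place, and in 19 the two are level or no call can be made; in this step C3-C1 is the further along. Eight of ten or more of the steps of this step's class keep within 9 points of its median; allow for as much on a next step of the class; less far the more downhill that next step is.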